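`[CH2:7]=[N+:6]=[N-:2].CO/[CH:5]=[CH:3]/[N+](=O)[O-]>>CO[C@@H:5]1[N:2]=[N:6][CH2:7][C@H:3]1[N+](=O)[O-]`

`[CH2:7]=[N+:6]=[N-:2].CC(C)(C)/[CH:5]=[CH:3]/[N+](=O)[O-]>>CC(C)(C)[C@@H:5]1[N:2]=[N:6][CH2:7][C@H:3]1[N+](=O)[O-]`

The two reactions shown share their class: either one, taken from left to right as drawn, is a 1,3-dipolar cycloaddition of a diazo compound to an alkene.

The one change between the two structures is the group on C5: the methoxy member has a methoxy group there, joined through its oxygen, and the tert-butyl member has a tert-butyl group, joined through its central carbon. On the left-hand side of each reaction stand two molecules. One is diazomethane, a chain of C7, N6 and N2 with a positive formal charge on N6 and a negative one on N2. The other is a nitroalkene: C3 and C5 share a double bond, C3 bears the nitro group, and C5 bears the changed group. On the right-hand side stands one molecule, a five-membered ring of C5, N2, N6, C7 and C3. Two new bonds appear in it, C7-C3 and N2-C5, and they close the ring. C7-N6 drops to a single bond, and C3-C5 drops to a single bond. The formal charges on N6 and N2 are gone. In both members the changed group sits directly on C5, an atom whose bonds change: on the left-hand side C5 is an alkene carbon, and on the right-hand side it is a ring carbon bonded to N2.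

The structures of reactants and products were optimised once, at B3LYP-D3(BJ)/def2-SVP, and their harmonic frequencies come from that level too; lower means further towards the negative; at 1.0 kcal/mol or less apart, two reaction energies are too close to call; a reaction energy is, for both members, the difference between the separate, relaxed molecules of the two sides, left-hand side subtracted from right-hand side; what is compared throughout is the reaction energy at B3LYP-D3(BJ)/def2-SVP in the gas phase; the zero-point-corrected energy of a molecule is its electronic energy together with what its harmonic vibrations hold at absolute zero.

In electronic energy, -28.1 kcal/mol is computed as the reaction energy of the methoxy member, -35.1 kcal/mol as that of the tert-butyl member; the difference comes to 7.0 kcal/mol, and the lower value belongs to the tert-butyl member.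

The methoxy member has a reaction energy of -23.2 kcal/mol in the zero-point-corrected energy, the tert-butyl member one of -29.6 kcal/mol; the two differ by 6.4 kcal/mol, with the tert-butyl member the lower.

Subtracting the methoxy member's reaction energy from the tert-butyl member's gives the energy of a formal exchange: the tert-butyl member's reaction forwards, the methoxy member's backwards.

The shifts from electronic energy to the zero-point-corrected energy are +4.9 kcal/mol (the methoxy member) and +5.5 kcal/mol (the tert-butyl member); that takes the difference from -7.0 kcal/mol to -6.4 kcal/mol: a change of 0.6 kcal/mol.

For this class the count runs over 134 pairs, which draw on 154 reactions: the median sizes are 5.4 kcal/mol for the shift of a reaction energy and 0.2 kcal/mol for the change of a difference; in eight pairs out of ten the change stays at 0.4 kcal/mol or less; ranking is possible in electronic energy for 94 pairs: in the zero-point-corrected energy the ranking comes out the same in 89, opposite in none, too close to call in 5; this pair is one of the pairs counted for the class.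

If a further pair from the class is to be judged, the difference in electronic energy is kept as the estimate in the zero-point-corrected energy, with 0.4 kcal/mol either way covering eight cases out of ten; the ranking is kept in 89 of 94 ranked pairs; a difference changes by 0.2 kcal/mol in the median, a reaction energy on its own shifts by 5.4 kcal/mol: at least twice as much; whether the harmonic treatment is right in itself, these counts do not say.

For this pair the rule is off by 0.6 kcal/mol, a miss outside the 0.4 kcal/mol that covers eight pairs in ten; the tert-butyl member stays the lower member, in electronic energy and in the zero-point-corrected energy.

How often such an estimate holds was counted on some computed cases of the class; for further cases it may hold less often.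

The electronic reaction energies are better taken from ωB97M-V/def2-TZVP, which on the same geometries gives -35.1 kcal/mol for the methoxy member and -39.9 kcal/mol for the tert-butyl member.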